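Start with the bonds to be made and broken, and read them from the atom labels of this reaction: `C[c:3]1[n:9][n:2][n:7](-c2ccc(C(=O)C(F)(F)F)cc2)[n:6]1>>C[C:3]#[N+:6][N-:7]c1ccc(C(=O)C(F)(F)F)cc1.[N:9]#[N:2]`. The step drawn here, read from left to right, is a loss of dinitrogen from a 2-substituted tetrazole to a nitrile imine. What do you have on the left? A five-membered ring of four nitrogens and one carbon, and you walk it as C3, N9, N2, N7, N6 and back to C3. Which bonds have to break? C3-N9 breaks, and N7-N2 breaks. Which bond has to be made between atoms that were apart? None, as drawn. With those two bonds broken, the five ring atoms divide into a pair, N9 and N2, and a chain of three, C3, N6 and N7. What becomes of the pair? It leaves as `[N:9]#[N:2]`, and you see N2-N9 drawn as a triple bond there. And the chain? It is the nitrile imine `C[C:3]#[N+:6][N-:7]c1ccc(C(=O)C(F)(F)F)cc1`, with C3-N6 drawn as a triple bond, a formal positive charge on N6 and a formal negative charge on N7. What sits at the ends of that chain? C3 carries a methyl group. N7 carries a benzene ring, and at the para position of that ring, counted from N7, you find a trifluoroacetyl group, a ketone carbonyl with a trifluoromethyl group on its carbon. The geometries are those optimised in the gas phase, and a solvent model enters by single-point energies on them; each barrier stands above the reactant at its lowest located minimum; one level serves throughout, B3LYP-D3(BJ)/def2-SVP, and the energies are electronic. For this step a barrier of 36.2 kcal/mol in the gas phase stands beside one of 36.4 kcal/mol in a conductor-like polarizable continuum model of toluene: a change of +0.2 kcal/mol. Taking the 274 counted steps of the class together, the shift of the barrier has +1.7 kcal/mol as its median and +0.6 kcal/mol to +2.0 kcal/mol as the span of eight in ten; this step, itself counted, lies below that span. Should a further step of the class come up, to get the barrier in the conductor-like model of toluene, add 1.7 kcal/mol to the one in the gas phase, plus or minus 1.1 kcal/mol, the span's greatest distance from the median; the margin takes up the spread of the shift: how near a continuum model comes to a real solvent is another matter; the margin of this class is larger than half of its median shift (1.1 kcal/mol against 1.7 kcal/mol): in eight of ten counted steps the barrier shifts the same way, by +0.6 kcal/mol at one end and +2.0 kcal/mol at the other. With this step's own numbers the rule reads 36.2 kcal/mol plus 1.7 kcal/mol, or 37.9 kcal/mol, while the conductor-like model of toluene gives 36.4 kcal/mol; the gap, 1.5 kcal/mol, lies outside the margin; the barrier in the gas phase, left as it is, lies 0.2 kcal/mol from the value computed in the conductor-like model of toluene: nearer than the rule's estimate.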